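A: In `Fc1cc(F)cc([C@@H:8]([CH:7]=[CH2:6])[S:3][C:9]#[N:1])c1>>Fc1cc(F)cc(/[CH:8]=[CH:7]/[CH2:6][N:1]=[C:9]=[S:3])c1`, C8 carries a difluorophenyl ring, the vinyl carbon C7 and the sulfur S3. C6 is the unsubstituted methylene end of the alkene. S3 is bonded to C9, and C9 is triply bonded to N1.

B: Which bonds have to change?

A: N1-C6 forms and S3-C8 breaks. C8-C7 rises to a double bond and C7-C6 drops to a single bond. C9-S3 rises to a double bond and C9-N1 drops from a triple to a double bond. At the transition state the reacting atoms S3, C9, N1, C6, C7 and C8 form a ring of six atoms.

B: What class of step is that?

A: The step drawn here, read from left to right, is a [3,3]-sigmatropic rearrangement of an allylic cyanate or thiocyanate to an isocyanate or isothiocyanate.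

B: What would one expect for the barrier from these structures?

A: The forecaster reasoned that positive character developing at C8 should spread into the difluorophenyl ring. It thought the fluorines would temper that only slightly through their inductive pull. The forecaster judged the bond from sulfur to a benzylic carbon to be weak. It reasoned that the bond-breaking half of the transition state would be cheap. It expected a barrier clearly below that of an all-carbon or all-oxygen rearrangement of this type.

B: And the energy of the whole step?

A: The forecaster expected the step to run downhill because a carbon-nitrogen bond would replace a weaker carbon-sulfur bond. It also reasoned that conjugation of the new alkene with the ring would help.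

B: How high is the barrier, then?

A: The setting, unless another is named: electronic energy, ωB97M-V/def2-TZVP//B3LYP-D3(BJ)/def2-SVP, the gas phase, with a barrier measured from the reactant at its lowest located minimum. The calculation gives a barrier of 22.8 kcal/mol at ωB97M-V/def2-TZVP//B3LYP-D3(BJ)/def2-SVP in the gas phase, in electronic energy, above the reactant at its lowest located minimum. The blind forecast of 22.0 kcal/mol for the barrier in electronic energy above the reactant at its lowest located minimum at ωB97M-V/def2-TZVP//B3LYP-D3(BJ)/def2-SVP in the gas phase turned out 0.8 kcal/mol too low, which counts as a hit.

B: Is there a second starting point for the count?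

A: The minimum at the reactant end of the path is one, and from it the climb comes to a barrier of 22.8 kcal/mol at ωB97M-V/def2-TZVP//B3LYP-D3(BJ)/def2-SVP in the gas phase, in electronic energy, above the minimum at the reactant end of the path.

B: What happens on the same structures at other levels?

A: Level after level on the same structures (the saddle point and the minima on both sides, from B3LYP-D3(BJ)/def2-SVP), the barrier in electronic energy above the reactant at its lowest located minimum in the gas phase reads 12.4 kcal/mol at B3LYP-D3(BJ)/def2-SVP, 11.5 kcal/mol at B3LYP-D3(BJ)/6-31G(d), 21.0 kcal/mol at ωB97X-D/6-311+G(d,p), 21.8 kcal/mol at ωB97X-D/def2-TZVP and 22.8 kcal/mol at ωB97M-V/def2-TZVP.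

B: Take the geometry's own level as the reference and stay with its functional.

A: Set against B3LYP-D3(BJ)/def2-SVP, B3LYP-D3(BJ)/6-31G(d)//B3LYP-D3(BJ)/def2-SVP moves the barrier, counted from the reactant at its lowest located minimum, by 0.9 kcal/mol: the two values count as about the same; both barriers are in electronic energy in the gas phase.

B: Now the other functional, on its two basis sets.

A: Set against B3LYP-D3(BJ)/def2-SVP, ωB97X-D/6-311+G(d,p)//B3LYP-D3(BJ)/def2-SVP raises the barrier, counted from the reactant at its lowest located minimum, by 8.6 kcal/mol; both barriers are in electronic energy in the gas phase. Set against B3LYP-D3(BJ)/def2-SVP, ωB97X-D/def2-TZVP//B3LYP-D3(BJ)/def2-SVP raises the barrier, counted from the reactant at its lowest located minimum, by 9.4 kcal/mol; both barriers are in electronic energy in the gas phase.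

B: Where does the step lead?

A: The step has a reaction energy of -8.2 kcal/mol at ωB97M-V/def2-TZVP//B3LYP-D3(BJ)/def2-SVP in the gas phase, in electronic energy, between the reactant and the product, each at its lowest located minimum. The blind forecast of -9.0 kcal/mol for the reaction energy in electronic energy between the reactant and the product, each at its lowest located minimum at ωB97M-V/def2-TZVP//B3LYP-D3(BJ)/def2-SVP in the gas phase turned out 0.8 kcal/mol too low, which counts as a hit. The path has a reaction energy of -7.4 kcal/mol at ωB97M-V/def2-TZVP//B3LYP-D3(BJ)/def2-SVP in the gas phase, in electronic energy, between the minima at the two ends of the path. The geometry's own level gives a reaction energy of -16.5 kcal/mol at B3LYP-D3(BJ)/def2-SVP in the gas phase, in electronic energy, between the minima at the two ends of the path.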